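We put the step on the board: `C/[CH:7]=[CH:8]\C.C[C@@:3]1(C(F)(F)F)[O:1][O:4]1>>C[C@H:7]1[C@@H:8](C)[O:1]1.C[C:3](C(F)(F)F)=[O:4]`. Looking at these structures the forecaster thought of an oxygen atom that would pass from a three-membered peroxide ring to a double bond.

The step drawn here, read from left to right, is an epoxidation of an alkene by a dioxirane. Partner A is `C/[CH:7]=[CH:8]\C`, which bears C7 and C8, and partner B is `C[C:3]1(C(F)(F)F)[O:1][O:4]1`, which bears O1, C3 and O4.

Let us read the drawing slowly. Partner B is a three-membered ring of O1, O4 and C3, and C3 carries a methyl group and a trifluoromethyl group. Partner A has a double bond between C7 and C8, with one methyl group on each of these carbons, both on the same side. The bonds C7-O1 and C8-O1 form, and O1-O4 and O1-C3 break. O1 thus ends up in a new three-membered ring with C7 and C8. O4-C3 rises to a double bond, and C7-C8 drops to a single bond.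

The forecaster reasoned that the trifluoromethyl group on C3 would pull electron density out of the peroxide and make O1 a strongly electrophilic oxygen. It reasoned that the methyl groups on C7 and C8 would raise the energy of the pi system and make the alkene a good nucleophile. The forecaster concluded that such a pairing should hold the barrier down, and it expected a large driving force from the opening of the peroxide ring. The forecaster inferred from these two points that the transition state should come early. An early saddle point should leave the forming carbon-oxygen bonds long. The forecaster assumed that the two methyl groups on the same side would make the approach slightly uneven, and it judged the C8-O1 distance from there. The forecaster expected O1-O4 to stretch only moderately, since the old bond should still be far from broken at such a point.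

Now we turn to the calculation. The saddle point is a true one, with a single imaginary frequency of 311i cm-1.

How far has the peroxide bond stretched? The path starts from O1-O4 at 1.50 Å at the reactant end of the path, and the optimised structure has O1-O4 at 1.85 Å at the transition state. The forecast of 1.85 Å for O1-O4 is exactly the calculated value and counts as a hit.

Moving across to the alkene, we read C8-O1 at 2.15 Å, on the way to C8-O1 at 1.43 Å at the product end of the path. The blind forecast of 2.10 Å for C8-O1 at the transition state is 0.05 Å shorter than the calculated value and counts as a hit. For the pair of new bonds, C7-O1 at the transition state, 2.12 Å, and C8-O1, 2.15 Å, are about the same. One ring bond remains, with O1-C3 at 1.38 Å at the reactant end of the path and then O1-C3 at 1.42 Å at the transition state.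

We want one yardstick for all four bonds. On that, the bond orders are of Wiberg's kind, in the IAO basis and the charges are IAO charges, at B3LYP-D3(BJ)/def2-SVP. On the peroxide side, the bond order of O1-O4 at the transition state, 0.53, is smaller than that of O1-C3, 0.88. On the alkene side, the bond order of C7-O1 at the transition state, 0.26, and that of C8-O1, 0.25, are about the same. Turned into progress, O1-O4 stands at 46% of its change in bond order at the transition state, while O1-C3 stands at 6% of its change in bond order. For the new bonds, C7-O1 stands at 28% of its change in bond order, and C8-O1 stands at 27% of its change in bond order. On average the four forming and breaking bonds stand at 27% of their change in bond order. The blind forecast that the transition state would be early holds: the saddle point is early.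

Two further bonds belong on the board, with O4-C3 with a bond order of 1.07 at the transition state and C7-C8 with a bond order of 1.50. What moves in the motion across the saddle? Of the stretching of the four forming and breaking bonds in the imaginary mode, O1-O4 makes up 25%. Of the stretching of the four forming and breaking bonds in the imaginary mode, O1-C3 makes up 3%.

We set each charge beside its starting value. For the ring oxygen that stays behind we write O4 with a charge of -0.22 e at the reactant end of the path against O4 with a charge of -0.40 e at the transition state. On the alkene we write C7 with a charge of -0.14 e at the reactant end of the path against C7 with a charge of -0.02 e at the transition state.

We come to the energies. Here the level is ωB97M-V/def2-TZVP//B3LYP-D3(BJ)/def2-SVP in the gas phase, energies are told in electronic energy and a barrier is measured from the complex of the two partners, save where something else is named. Where do the frontier orbitals of the two partners stand? Across the pair, the gap from the HOMO of partner A to the LUMO of partner B at B3LYP-D3(BJ)/def2-SVP, 5.2 eV, is smaller than the gap from the HOMO of partner B to the LUMO of partner A at B3LYP-D3(BJ)/def2-SVP, 8.9 eV. What does each partner pay to reach its shape at the saddle point? On that cost, the electronic distortion energy of partner A at B3LYP-D3(BJ)/def2-SVP in the gas phase, 1.3 kcal/mol, is smaller than that of partner B, 22.1 kcal/mol. Next to it on the board comes an electronic interaction energy of -22.9 kcal/mol between the two distorted partners at the transition state at B3LYP-D3(BJ)/def2-SVP in the gas phase. For the whole step we write down a -62.3 kcal/mol reaction energy in electronic energy between the minima at the two ends of the path at ωB97M-V/def2-TZVP//B3LYP-D3(BJ)/def2-SVP in the gas phase.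

How high is the climb? The calculation has a barrier of 17.3 kcal/mol in electronic energy above the complex of the two partners at ωB97M-V/def2-TZVP//B3LYP-D3(BJ)/def2-SVP in the gas phase. The blind forecast of 9.5 kcal/mol for the barrier in electronic energy above the complex of the two partners at ωB97M-V/def2-TZVP//B3LYP-D3(BJ)/def2-SVP in the gas phase lies 7.8 kcal/mol under the calculated value.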